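In the reaction `COCc1ccc[c:8]([N+:7]#[C-:2])c1>>COCc1ccc[c:8]([C:2]#[N:7])c1`, the bond C8-C2 forms and the bond C8-N7 breaks. As drawn, from left to right, this step is a rearrangement of an isocyanide to a nitrile. The reactant is a benzene ring with two substituents: an isocyano group on the ring carbon C8 and, meta to it, a methoxymethyl group, whose methylene carbon links the ring to the ether oxygen. In the isocyano group, the ring is attached through nitrogen: C8 carries N7, and N7 is triply bonded to the terminal carbon C2. N7 bears a formal positive charge and C2 a formal negative charge, and the molecule as a whole is neutral. The product is a benzonitrile with the methoxymethyl group meta to C8. In its cyano group, C8 carries C2, N7 is the terminal atom, triply bonded to C2, and the drawing shows neither atom with a formal charge. C8-C2 is the new bond, a carbon-carbon link from the ring to the cyano group; C8-N7 is lost. C2 and N7 carry no hydrogen. The other neighbours of C8 are two ring carbons, each bearing one hydrogen, and one of these separates C8 from the carbon that holds the methoxymethyl group.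

Both levels are run on one set of geometries, from B3LYP-D3(BJ)/def2-SVP; by reaction energy is meant the difference between the reactant and the product, each at its lowest located minimum; the energies are electronic, in the gas phase. This step's reaction energy is -19.2 kcal/mol at B3LYP-D3(BJ)/def2-SVP and -19.7 kcal/mol at ωB97M-V/def2-TZVP: a shift of -0.5 kcal/mol. Over 192 counted steps of this class, the shift has its median at -0.5 kcal/mol; -0.6 kcal/mol to -0.3 kcal/mol holds eight of ten; this step is among those counted and lies inside that span. Given a further step of the class, take 0.5 kcal/mol off the value at B3LYP-D3(BJ)/def2-SVP, and the result estimates its reaction energy at ωB97M-V/def2-TZVP, allowing 0.2 kcal/mol, that span's farthest reach from its median; the margin tells how well the one level can stand in for the other in this class, not how accurate either is. On this step -19.2 kcal/mol less 0.5 kcal/mol gives -19.7 kcal/mol, which is the value computed at ωB97M-V/def2-TZVP to the tenth.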